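I look at the drawing first. `CO[C:7](=[CH2:4])[N-:9][N+:8]#[C:1]c1cccc([N+](=O)[O-])c1>>CO[C:7]1=[N:9][N:8]=[C:1](c2cccc([N+](=O)[O-])c2)[CH2:4]1` C1 carries a phenyl ring with a nitro group on it, and C7 carries a methoxy group. C4 is a methylene end, joined to C7 by a double bond. N9 bears the formal negative charge and N8 the formal positive one. The chain runs C4, C7, N9, N8, C1, and its two ends are C4 and C1.

As drawn, from left to right, this step is a 1,5-electrocyclisation of an N-vinyl nitrile imine.

C1-C4 forms; that is the one new bond I have to make. N9-C7 rises to a double bond. C7-C4 drops to a single bond. C1-N8 goes from triple to double as drawn. The product holds a five-membered ring, with the methoxy group and the nitrophenyl group both still in place on it.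

Now I ask what the step costs. How high is the barrier? Counted from where? And does that height stay the same when I change the level on one fixed set of structures? I fix the convention before I write any energy down. Unless something else is named, an energy here is an electronic energy at ωB97M-V/def2-TZVP on geometries from B3LYP-D3(BJ)/def2-SVP in the gas phase and a barrier is counted from the reactant at its lowest located minimum. The closure of C1-C4 passes over a barrier that comes to 12.5 kcal/mol in electronic energy above the reactant at its lowest located minimum at ωB97M-V/def2-TZVP//B3LYP-D3(BJ)/def2-SVP in the gas phase.

Next I take up the starting point. One molecule goes in here, so there is no pair of partners to separate. The path has its own end, though, and that end is a starting point of its own. From that end the same saddle point has a barrier that comes to 10.2 kcal/mol in electronic energy above the minimum at the reactant end of the path at ωB97M-V/def2-TZVP//B3LYP-D3(BJ)/def2-SVP in the gas phase.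

Now the level. I keep every structure fixed and change only the method for the energy. One set of structures, the saddle point and the minima on both sides as optimised at B3LYP-D3(BJ)/def2-SVP, gives a barrier in electronic energy above the reactant at its lowest located minimum in the gas phase of 15.8 kcal/mol at B3LYP-D3(BJ)/def2-SVP, 15.2 kcal/mol at B3LYP/6-31G(d), 17.6 kcal/mol at M06-2X/def2-TZVP, 15.0 kcal/mol at PBE0-D3(BJ)/def2-TZVP and 12.5 kcal/mol at ωB97M-V/def2-TZVP.

I set these one at a time against the level that made the geometries. Going from B3LYP-D3(BJ)/def2-SVP to B3LYP/6-31G(d)//B3LYP-D3(BJ)/def2-SVP, in electronic energy in the gas phase, moves the barrier, counted from the reactant at its lowest located minimum, by 0.6 kcal/mol: the two values count as about the same. The next comparison is of the same kind. Going from B3LYP-D3(BJ)/def2-SVP to PBE0-D3(BJ)/def2-TZVP//B3LYP-D3(BJ)/def2-SVP, in electronic energy in the gas phase, moves the barrier, counted from the reactant at its lowest located minimum, by 0.8 kcal/mol: the two values count as about the same. One comparison remains. Going from B3LYP-D3(BJ)/def2-SVP to M06-2X/def2-TZVP//B3LYP-D3(BJ)/def2-SVP, in electronic energy in the gas phase, raises the barrier, counted from the reactant at its lowest located minimum, by 1.8 kcal/mol.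

That leaves the place the step leads to, the closed ring. The step has a reaction energy that comes to -48.0 kcal/mol in electronic energy between the minima at the two ends of the path at B3LYP-D3(BJ)/def2-SVP in the gas phase. The step has a reaction energy that comes to -59.6 kcal/mol in electronic energy between the minima at the two ends of the path at ωB97M-V/def2-TZVP//B3LYP-D3(BJ)/def2-SVP in the gas phase.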